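In the reaction `CCC(=O)c1ccc([C:3]#[N+:4][S-:5])cc1.[CH:7]#[CH:2]>>CCC(=O)c1ccc(-[c:3]2[n:4][s:5][cH:2][cH:7]2)cc1`, C3 bears a benzene ring, while C7 and C2 each bear a single hydrogen atom. As drawn, from left to right, this step is a 1,3-dipolar cycloaddition of a nitrile sulfide to an alkyne.

The nitrile sulfide offers a chain of three reacting atoms, C3, N4 and S5. C3 is triply bonded to N4, and N4 is singly bonded to S5. N4 carries a formal positive charge and S5 a formal negative charge. Of these three atoms, C3 alone holds a substituent; N4 and S5 have no group of their own. The benzene ring on C3 is substituted in the para position: the ring carbon opposite the one attached to C3 holds a propanoyl group, a ketone carbonyl with an ethyl chain. That carbonyl carbon is thus separated from the reacting chain by the whole width of the ring, and the ketone is drawn unchanged on both sides of the arrow.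

Acetylene is the smallest alkyne. C7 and C2 are joined by a triple bond, and each ends in its hydrogen atom. The molecule is symmetric as drawn, so its two carbons differ only by their labels, and pairing them the other way round gives the same product.

Two bonds form: C3-C7 joins the aryl-bearing carbon to one alkyne carbon, and S5-C2 joins sulfur to the other. No connection between atoms breaks in this step. C3-N4 and C7-C2 both remain as connections, yet neither is drawn as a triple bond in the product, where both belong to a ring.

The product holds a five-membered ring. Going round it, the atoms are C3, N4, S5, C2 and C7, and then C3 again. The formal charges on N4 and S5 are gone from the drawing. C3 now has three neighbours: N4, C7 and the carbon of the benzene ring, which it keeps. S5 has gained a second neighbour, C2, beside N4. C2 and C7 keep their hydrogen atoms and stand next to each other in the new ring. The product is therefore two rings linked by one single bond, with the propanoyl group at the far para position of the benzene ring.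

Energies are electronic, at B3LYP-D3(BJ)/def2-SVP in the gas phase, counted from the complex of the two partners; how far a bond has come means the share made of its change in Wiberg bond order between the path's two ends. This step's barrier is 12.4 kcal/mol and its reaction energy -77.1 kcal/mol. The saddle point in numbers: C3-C7 2.28 Å (bond order 0.24) and S5-C2 2.77 Å (bond order 0.22). There the two forming bonds have come 18% of their way on the mean; in its class, 205 steps computed alike, the median is 18% and eight of ten lie between 16% and 20%: this step lies inside that span. Halved at the median of their reaction energies, -75.4 kcal/mol, these steps show a median of 17% at the saddle points of the more downhill half and of 19% in the other half: in this class the bonds have come less far at the saddle points of the more downhill steps; this step is of the more downhill half. Three classes computed alike, in the order of their median reaction energies, each with that median and with the median of how far the bonds have come at its saddle points: this step's class, 205 steps: -75.4 kcal/mol, 18%; a hetero-Diels-Alder reaction of a heterodiene with an alkene, 165 steps: -29.0 kcal/mol, 35%; a 1,3-shift of a silyl group from nitrogen to oxygen, 46 steps: +9.2 kcal/mol, 51%. A next step of this step's class has 2 points to allow for around the class's median: eight of ten or more of its steps keep within that; less far the more downhill that next step is.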